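Bonds to make and break in `COC(=O)c1ccc([N+:9]([CH-:6][CH:7]=[CH2:8])=[CH2:5])cc1>>COC(=O)c1ccc([N:9]2[CH:6]=[CH:7][CH2:8][CH2:5]2)cc1`: C5-C8 forms, and no bond is drawn as broken. The reactant holds an open chain, C5, N9, C6, C7, C8 in that order, and the new bond joins its two ends. C5 is a methylene end, double-bonded to N9. N9 carries a formal positive charge, and its remaining bond goes to a benzene ring; that ring has a methyl ester group at the position para to N9. C6, the other neighbour of N9 in the chain, carries a formal negative charge and one hydrogen. C7 and C8 make up a vinyl group on C6, with C8 as its terminal methylene carbon. As the chain closes, N9-C5 drops to a single bond, C7-C8 drops to a single bond, and C6-C7 rises to a double bond. The product is a neutral molecule, with both formal charges gone. Its new ring has five atoms, four carbons and one nitrogen. C5 and C8 each bear two hydrogens in it, and C6 and C7 each bear one.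

The numbers of 35 reactions of our own computing, each, as drawn, a 1,5-electrocyclisation of a C-vinyl azomethine ylide, stand together on a card (a summary in numbers, counted over reactions of one class) of this reaction's class; without exception they start from an azomethine ylide with a CH2 end, a vinyl group as the only group on its other carbon and a carbon group other than methyl on nitrogen. Measured from the minimum at the reactant end of the path, every barrier here is an electronic energy at ωB97M-V/def2-TZVP//B3LYP-D3(BJ)/def2-SVP in the gas phase. From 7.6 kcal/mol to 9.4 kcal/mol run the middle eight tenths of the card's barriers; the median of all is 8.1 kcal/mol. Tried on its own members, each left out in turn, the median of the others misses the calculated barrier by 0.8 kcal/mol on the mean; 89% of these estimates lie within two kcal/mol. Without this reaction in the count the card's median, its estimate, is 8.1 kcal/mol. For this reaction the calculation gives a barrier of 8.0 kcal/mol. Against the card's middle eight tenths this barrier lies inside the span. The estimate came out 0.1 kcal/mol too high, a miss smaller than the card's mean error of 0.8 kcal/mol. At the saddle point, for C5-C8 the card's middle eight tenths run from 2.46 Å to 2.52 Å, the card's estimate is 2.49 Å, the calculated length 2.50 Å.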